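Student: If the trifluoromethyl group on this alkyne is replaced by a 3-furyl group, what happens to the barrier, and what happens at the two new bonds?

Tutor: Let us begin with the drawing, and take it slowly. The trifluoromethyl member is `C=C[N:8]=[N+:4]=[N-:1].FC(F)(F)C[C:6]#[CH:3]>>C=C[n:8]1[n:4][n:1][cH:3][c:6]1CC(F)(F)F`. The azide `C=C[N:8]=[N+:4]=[N-:1]` meets the alkyne `[CH:3]#[C:6]CC(F)(F)F`. In the azide, N8 carries the vinyl group, N4 is the middle nitrogen and N1 is the terminal one. In the alkyne, C6 is the inner carbon and C3 is the terminal carbon with its hydrogen. Two bonds form: N8-C6 and N1-C3. The product `C=Cn1nncc1CC(F)(F)F` carries a five-membered ring. The 3-furyl member starts from the alkyne `C#CCc1ccoc1` with the same azide and ends at `C=Cn1nncc1Cc1ccoc1`.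

Now find the change on the drawing. A methylene carbon is bonded to C6, and the varied group hangs on that methylene carbon. The varied group stands one atom away from C6, and none of its own atoms gains a bond. C3 lies at the other end of the triple bond.

That leaves several open questions. How high is the barrier for each alkyne? How long is N8-C6, the new bond nearest the varied group, at each saddle point? What of N1-C3, at the far end? Where does each reaction finish?

Energies come next, and one convention covers them. What follows is electronic energy at ωB97M-V/def2-TZVP on geometries from B3LYP-D3(BJ)/def2-SVP in the gas phase, with each barrier counted from the separated molecules, wherever nothing else is named. For the swap you asked about, going from the trifluoromethyl member to the 3-furyl member lowers the barrier in electronic energy above the separated molecules at ωB97M-V/def2-TZVP//B3LYP-D3(BJ)/def2-SVP in the gas phase by 1.1 kcal/mol, from 20.2 kcal/mol to 19.1 kcal/mol.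

Next we look at the two transition states. The charges are IAO charges and the bond orders are of Wiberg's kind, in the IAO basis, at B3LYP-D3(BJ)/def2-SVP. Where on the path does each one lie? The transition state is early in both members.

How long are the two new bonds, taking N8-C6 alongside N1-C3? N1-C3 at the transition state of the trifluoromethyl member, 2.12 Å, is shorter than N8-C6, 2.22 Å. Measured by progress, N1-C3 and N8-C6 are about equally far along at the transition state of the trifluoromethyl member. Turning to the 3-furyl alkyne, N1-C3 at the transition state of the 3-furyl member, 2.12 Å, is shorter than N8-C6, 2.25 Å.

Now set the two saddle points next to each other, distances and reacting atoms' charges alike: the two members are about the same in the N8-C6 distance, the N1-C3 distance, the charge on N8, the charge on N1, the charge on C6 and the charge on C3, all at the transition state.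

Where does the step end? The reaction energy in electronic energy between the separate, relaxed molecules of the two sides at ωB97M-V/def2-TZVP//B3LYP-D3(BJ)/def2-SVP in the gas phase for the trifluoromethyl member, -71.7 kcal/mol, and that for the 3-furyl member, -72.6 kcal/mol, are about the same.

One more pair of barriers belongs beside the one you asked about, and you can compare the two for yourself: the barrier in electronic energy above the separated molecules at B3LYP-D3(BJ)/def2-SVP in the gas phase for the trifluoromethyl member, 13.9 kcal/mol, is higher than that for the 3-furyl member, 12.4 kcal/mol.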